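`C=C/[CH:4]=[CH:9]\[CH:6]=[CH:2]/[CH2:3]c1ccc(C(F)(F)F)cc1`

H3-C4 forms and H3-C3 breaks. Along the chain of five carbons C3, C2, C6, C9, C4 the double bonds then shift: C3-C2 rises to a double bond, C6-C9 rises to a double bond, C2-C6 drops to a single bond and C9-C4 drops to a single bond. C3 carries the phenyl ring with its trifluoromethyl group and starts as a methylene carbon. C4 carries the vinyl group and ends as a methylene carbon. H3 has to travel from one end of the chain to the other.

Where does the saddle point of this step come from? It and the minima on both sides were optimised at B3LYP-D3(BJ)/def2-SVP in the gas phase. Every other level in this account is a single point on those geometries. Two questions are open: how high is the barrier, and how far does its number differ from level to level?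

What follows is electronic energy at B3LYP-D3(BJ)/def2-SVP in the gas phase wherever nothing else is named, with each barrier counted from the reactant at its lowest located minimum. The step from `C=C/C=C\C=C/Cc1ccc(C(F)(F)F)cc1` to `C=CC/C=C\C=C\c1ccc(C(F)(F)F)cc1` has a 35.9 kcal/mol barrier in electronic energy above the reactant at its lowest located minimum at B3LYP-D3(BJ)/def2-SVP in the gas phase. Between the two sides the calculation finds a reaction energy in electronic energy between the separate, relaxed molecules of the two sides at B3LYP-D3(BJ)/def2-SVP in the gas phase that comes to 1.0 kcal/mol.

What does the dispersion term contribute? Take it away and the step has a 38.8 kcal/mol barrier in electronic energy above the reactant at its lowest located minimum at B3LYP/def2-SVP//B3LYP-D3(BJ)/def2-SVP in the gas phase. The two sides are separated by a reaction energy in electronic energy between the separate, relaxed molecules of the two sides at B3LYP/def2-SVP//B3LYP-D3(BJ)/def2-SVP in the gas phase that comes to 0.1 kcal/mol. Stated from the other end, at B3LYP-D3(BJ)/def2-SVP, in electronic energy, the D3(BJ) dispersion term lowers the barrier, counted from the reactant at its lowest located minimum, by 2.9 kcal/mol.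

What does a change of basis set do? The next level keeps the dispersion term and replaces the basis set. On those geometries the step has a 37.5 kcal/mol barrier in electronic energy above the reactant at its lowest located minimum at B3LYP-D3(BJ)/def2-TZVP//B3LYP-D3(BJ)/def2-SVP in the gas phase. For the two sides there is a reaction energy in electronic energy between the separate, relaxed molecules of the two sides at B3LYP-D3(BJ)/def2-TZVP//B3LYP-D3(BJ)/def2-SVP in the gas phase that comes to 0.8 kcal/mol. Going from B3LYP-D3(BJ)/def2-SVP to B3LYP-D3(BJ)/def2-TZVP//B3LYP-D3(BJ)/def2-SVP, in electronic energy in the gas phase, raises the barrier, counted from the reactant at its lowest located minimum, by 1.5 kcal/mol.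

Which numbers belong to another functional on the original basis set? On the same geometries the step has a 33.9 kcal/mol barrier in electronic energy above the reactant at its lowest located minimum at PBE0-D3(BJ)/def2-SVP//B3LYP-D3(BJ)/def2-SVP in the gas phase. The two sides show a reaction energy in electronic energy between the separate, relaxed molecules of the two sides at PBE0-D3(BJ)/def2-SVP//B3LYP-D3(BJ)/def2-SVP in the gas phase that comes to 1.1 kcal/mol. Going from B3LYP-D3(BJ)/def2-SVP to PBE0-D3(BJ)/def2-SVP//B3LYP-D3(BJ)/def2-SVP, in electronic energy in the gas phase, lowers the barrier, counted from the reactant at its lowest located minimum, by 2.0 kcal/mol.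

One level remains, and it replaces functional and basis set at once. What does it give on the same geometries? The step has a 38.4 kcal/mol barrier in electronic energy above the reactant at its lowest located minimum at M06-2X/6-31G(d)//B3LYP-D3(BJ)/def2-SVP in the gas phase. The two sides show a reaction energy in electronic energy between the separate, relaxed molecules of the two sides at M06-2X/6-31G(d)//B3LYP-D3(BJ)/def2-SVP in the gas phase that comes to 0.7 kcal/mol. Going from B3LYP-D3(BJ)/def2-SVP to M06-2X/6-31G(d)//B3LYP-D3(BJ)/def2-SVP, in electronic energy in the gas phase, raises the barrier, counted from the reactant at its lowest located minimum, by 2.4 kcal/mol.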